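The question: how high is the barrier of the step `COC(=O)[CH:1]=[N+:7]=[N-:3].CC[C:9]#[CH:5]>>CC[C:9]1=[CH:5][C@H:1](C(=O)OC)[N:7]=[N:3]1`, and what does its transition state look like?

The forecaster could see the structures, the bonds that change, the level, the medium and what was asked; no number of the calculation reached it. The step drawn here, read from left to right, is a 1,3-dipolar cycloaddition of a diazo compound to an alkyne. Partner A is `COC(=O)[CH:1]=[N+:7]=[N-:3]`, which bears C1, N3 and N7, and partner B is `[CH:5]#[C:9]CC`, which bears C5 and C9. In partner A the diazo carbon C1 bears a hydrogen and the ester group, and the chain runs from C1 through N7 to the terminal nitrogen N3. As drawn, N7 carries the positive formal charge and N3 the negative one. In partner B the triple bond joins C5, which bears a hydrogen, to C9, which bears the ethyl group. Two bonds form, C1-C5 and N3-C9, and they close a ring of five atoms: C1, C5, C9, N3 and N7. In the drawn product C1-N7 is a single bond, while N7-N3 and C5-C9 are double bonds.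

The forecaster reasoned that the ester group on C1 would deactivate the dipole. It assumed that the alkyne would stay unactivated, with a weakly donating ethyl group on C9. The forecaster inferred its barrier from these two features. The forecaster judged the diazo carbon C1 to be the strongly nucleophilic end of the dipole. It reasoned that the terminal carbon C5 would be the more electrophilic end of the alkyne, which is probably mistaken, as the ethyl group tends to make C5 the more nucleophilic end. It expected C1-C5 to form first and to be fairly advanced at the transition state. It expected N3-C9 to lag well behind, between the weaker nucleophilic nitrogen and the alkyl-bearing carbon. The two forming bonds should therefore differ in length, with N3-C9 the longer. The forecaster reasoned that the step would be strongly exothermic, since two pi bonds would be traded for two sigma bonds and a stable ring. It concluded that the transition state should lie early, with both forming bonds still long.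

Now the calculated path. In the calculation along the path the bonds change in one stage, and the saddle point carries a single imaginary frequency of 489i cm-1. C1-C5 makes up 61% of the stretching of the two forming bonds in the imaginary mode, and N3-C9 makes up 39% of the stretching of the two forming bonds in the imaginary mode. At the carbon-carbon contact the optimised structure has C1-C5 at 2.20 Å at the transition state. The forecast of 2.20 Å for C1-C5 came out exactly right, which counts as a hit. For the contact between nitrogen and carbon, the geometry shows N3-C9 at 2.28 Å, and the forecast of 2.55 Å for N3-C9 came out 0.27 Å too long. The closed ring has C1-C5 at 1.49 Å at the product end of the path and N3-C9 at 1.44 Å.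

For the bonding, bond orders are Wiberg bond orders in the IAO basis and charges are IAO charges, at B3LYP-D3(BJ)/def2-SVP. The forming bonds show a C1-C5 bond order of 0.32 at the transition state and an N3-C9 bond order of 0.27. Elsewhere in the ring the transition state has a C1-N7 bond order of 1.25, a C5-C9 bond order of 2.53 and an N7-N3 bond order of 2.30. C1-C5 has made 31% of its change in bond order, and N3-C9 has made 25% of its change in bond order. The two forming bonds have made 28% of their change in bond order on average, with a synchronicity of 0.90 at the transition state. On the position of the transition state, the blind forecast that the transition state would be early holds: the transition state is early.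

What remains is the energy. As a convention, unless the sentence names something else, read every energy as electronic energy at M06-2X/def2-TZVP on geometries from B3LYP-D3(BJ)/def2-SVP in the gas phase and every barrier as measured from the separated molecules. Among the frontier orbitals, the gap from the HOMO of partner A to the LUMO of partner B at B3LYP-D3(BJ)/def2-SVP, 7.9 eV, is larger than the gap from the HOMO of partner B to the LUMO of partner A at B3LYP-D3(BJ)/def2-SVP, 5.2 eV. Distortion comes next: the electronic distortion energy of partner B at B3LYP-D3(BJ)/def2-SVP in the gas phase, 9.0 kcal/mol, is smaller than that of partner A, 21.3 kcal/mol. Then comes an electronic interaction energy of -14.7 kcal/mol between the two distorted partners at the transition state at B3LYP-D3(BJ)/def2-SVP in the gas phase. One figure for the climb is a barrier that comes to 15.7 kcal/mol above the separated molecules, in electronic energy at B3LYP-D3(BJ)/def2-SVP in the gas phase. The second figure is a barrier that comes to 21.5 kcal/mol above the separated molecules, in electronic energy at M06-2X/def2-TZVP//B3LYP-D3(BJ)/def2-SVP in the gas phase. The blind forecast of 18.0 kcal/mol for the barrier in electronic energy above the separated molecules at M06-2X/def2-TZVP//B3LYP-D3(BJ)/def2-SVP in the gas phase came out 3.5 kcal/mol too low.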